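How does this step run, and how high is its barrier: `Cc1ccc([C:3]#[N+:1][CH-:8][C:4](C)=[CH2:6])cc1>>Cc1ccc([C:3]2=[N:1][CH:8]=[C:4](C)[CH2:6]2)cc1`?

Let us begin with what sits on the reacting atoms. C3 carries a benzene ring, which has a methyl group in the para position, and a triple bond joins C3 to N1. N1 bears a formal positive charge. Its other neighbour is C8, a carbon with one hydrogen and a formal negative charge. C8 is bonded to C4, and C4 bears a methyl group and a double bond to C6, a methylene end. Read along the chain, the atoms run C3, N1, C8, C4, C6, and the two carbons at the ends are the ones that have to meet.

The step drawn here, read from left to right, is a 1,5-electrocyclisation of a C-vinyl nitrile ylide.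

Now count the changes in the drawing. One bond forms, C3-C6, and no bond is drawn as breaking. C3-N1 drops from a triple to a double bond, C8-C4 rises to a double bond, and C4-C6 drops to a single bond. C8-N1 is drawn single on both sides, so the drawing leaves its order open. The product as drawn holds a five-membered ring and carries no formal charges.

That leaves several questions. How far apart are C3 and C6 at the transition state? How much of the new bond exists there, and where do the bonds along the chain stand? The optimised transition state has a single imaginary frequency of 354i cm-1. It also has C3-C6 measuring 2.45 Å at the transition state, and the path finishes with C3-C6 measuring 1.52 Å at the product end of the path.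

To follow the bonds, we need one convention: charges are IAO charges and bond orders are Wiberg bond orders in the IAO basis, at B3LYP-D3(BJ)/def2-SVP. C3-C6 has made 25% of its change in bond order at the transition state, with a C3-C6 bond order of 0.31. Along the chain, the same structure holds a C3-N1 bond order of 1.86, a C8-C4 bond order of 1.30 and a C4-C6 bond order of 1.55. For the bond that the drawing leaves open, the calculation finds a C8-N1 bond order of 1.40. This is an early transition state.

What happens to the charge on the two carbons that meet? The calculation places -0.06 e on C3 at the reactant end of the path and 0.03 e on C3 at the transition state. The other end of the chain has -0.33 e on C6 at the reactant end of the path and -0.34 e on C6 at the transition state.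

Does the path pause at an intermediate on the way? The path runs in one stage.

Now for your second question, the height of the climb. Here is the convention for the energies: what follows is electronic energy at ωB97X-D/def2-SVP on geometries from B3LYP-D3(BJ)/def2-SVP in the gas phase wherever nothing else is named, with each barrier counted from the minimum at the reactant end of the path. With the saddle point and the minima on both sides kept as optimised at B3LYP-D3(BJ)/def2-SVP, the barrier in electronic energy above the minimum at the reactant end of the path in the gas phase comes to 11.3 kcal/mol at B3LYP-D3(BJ)/def2-SVP, 11.5 kcal/mol at M06-2X/6-311+G(d,p), 11.3 kcal/mol at M06-2X/6-31G(d), 11.1 kcal/mol at ωB97X-D/def2-TZVP and 11.5 kcal/mol at ωB97X-D/def2-SVP. What does a polar continuum do to that climb? The barrier, counted from the reactant at its lowest located minimum, moves by 0.0 kcal/mol, which counts as about the same, on the way from the gas phase into the SMD (solvation model based on density) continuum model of acetonitrile, at B3LYP-D3(BJ)/def2-SVP, in electronic energy.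

Where does the step end? The ring closure comes out with a reaction energy in electronic energy between the minima at the two ends of the path at ωB97X-D/def2-SVP//B3LYP-D3(BJ)/def2-SVP in the gas phase that comes to -50.9 kcal/mol.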